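The same two molecules, `N#C[C:3]([CH:5]=[CH2:1])=[CH2:7]` and `C[C:4](c1ccccc1)=[S:8]`, can join in four ways, and every one of the four closes a six-membered ring that holds one sulfur atom. One connectivity runs `N#C[C:3]([CH:5]=[CH2:1])=[CH2:7].C[C:4](c1ccccc1)=[S:8]>>C[C@@:4]1(c2ccccc2)[CH2:1][CH:5]=[C:3](C#N)[CH2:7][S:8]1`. Its new bonds are C1-C4 and C7-S8; C5-C3 gains double-bond character, and C1-C5, C3-C7 and C4-S8 drop to single bonds. Sulfur ends on C7, the methylene carbon attached to C3, and C3 carries the cyano group, the inner substituent of the names used below. The other connectivity gives `C[C@@:4]1(c2ccccc2)[CH2:7][C:3](C#N)=[CH:5][CH2:1][S:8]1` on its exo path and `C[C@:4]1(c2ccccc2)[CH2:7][C:3](C#N)=[CH:5][CH2:1][S:8]1` on its endo path, the two drawn as mirror images, though each path gives both enantiomers. Its new bonds are C7-C4 and C1-S8, and sulfur ends on C1, the methylene carbon attached to C5.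

Each connectivity has an exo and an endo transition state, with phenyl as the reference group, and in all four the reacting atoms form a ring of six atoms. The paths with sulfur on C7 go by the names exo sulfur near inner substituent and endo sulfur near inner substituent; those with sulfur on C1 go by exo sulfur opposite inner substituent and endo sulfur opposite inner substituent. Three questions stand open. How far have the new bonds come at each transition state? What barrier does each path show? And in what respects do the four transition states differ from one another?

By bond order is meant the Wiberg bond order in the IAO basis, by charge the IAO charge, at B3LYP-D3(BJ)/def2-SVP. Start with the two paths that put sulfur on C7. The two forming bonds have made 41% of their change in bond order on average at the transition state of the exo sulfur near inner substituent path, and the transition state of the exo sulfur near inner substituent path is central. The two forming bonds have made 40% of their change in bond order on average at the transition state of the endo sulfur near inner substituent path, and the transition state of the endo sulfur near inner substituent path is early. Now the two paths that put sulfur on C1. The two forming bonds have made 36% of their change in bond order on average at the transition state of the exo sulfur opposite inner substituent path, and the transition state of the exo sulfur opposite inner substituent path is early. The two forming bonds have made 36% of their change in bond order on average at the transition state of the endo sulfur opposite inner substituent path, and the transition state of the endo sulfur opposite inner substituent path is early.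

The energies come next. The setting, unless another is named: electronic energy, ωB97M-V/def2-TZVP//B3LYP-D3(BJ)/def2-SVP, the gas phase, with a barrier measured from the separated molecules. Both connectivities close a ring, and the question at this point is what reaction energy each path has. In the calculation, in rising order of the reaction energy in electronic energy between the separate, relaxed molecules of the two sides at ωB97M-V/def2-TZVP//B3LYP-D3(BJ)/def2-SVP in the gas phase: the endo sulfur opposite inner substituent path, -40.5 kcal/mol, and the exo sulfur opposite inner substituent path, -40.5 kcal/mol, and the endo sulfur near inner substituent path, -40.1 kcal/mol, and the exo sulfur near inner substituent path, -40.1 kcal/mol, about the same.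

Now the transition states themselves. All four paths stand side by side here: in rising order of the barrier in electronic energy above the separated molecules at ωB97M-V/def2-TZVP//B3LYP-D3(BJ)/def2-SVP in the gas phase: the endo sulfur near inner substituent path, 12.4 kcal/mol, and the endo sulfur opposite inner substituent path, 12.9 kcal/mol, and the exo sulfur opposite inner substituent path, 13.1 kcal/mol, and the exo sulfur near inner substituent path, 13.2 kcal/mol, about the same. Across the series the calculation finds a range of 0.8 kcal/mol between the lowest and the highest value of the barrier in electronic energy above the separated molecules at ωB97M-V/def2-TZVP//B3LYP-D3(BJ)/def2-SVP in the gas phase in the series. For the two endo paths, the barrier in electronic energy above the separated molecules at ωB97M-V/def2-TZVP//B3LYP-D3(BJ)/def2-SVP in the gas phase of the endo sulfur opposite inner substituent path and that of the endo sulfur near inner substituent path lie 0.5 kcal/mol apart, which counts as about the same. The endo sulfur near inner substituent path and the endo sulfur opposite inner substituent path lie too close to name a winner. Set beside the two exo paths, the barrier in electronic energy above the separated molecules at ωB97M-V/def2-TZVP//B3LYP-D3(BJ)/def2-SVP in the gas phase of the endo sulfur near inner substituent path and that of the exo sulfur near inner substituent path lie 0.8 kcal/mol apart, which counts as about the same, and the barrier in electronic energy above the separated molecules at ωB97M-V/def2-TZVP//B3LYP-D3(BJ)/def2-SVP in the gas phase of the endo sulfur near inner substituent path and that of the exo sulfur opposite inner substituent path lie 0.7 kcal/mol apart, which counts as about the same.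

What, then, differs at the transition states? One question concerns how evenly the two new bonds share the change. In rising order of the synchronicity at the transition state: the exo sulfur near inner substituent path, 0.45; the endo sulfur near inner substituent path, 0.60; the exo sulfur opposite inner substituent path, 0.90, and the endo sulfur opposite inner substituent path, 0.92, about the same. On the paths with sulfur on C7, which of the two new bonds has come further? At the transition state of the exo sulfur near inner substituent path, C1-C4 is less advanced than C7-S8, and C7-S8 is further along than C1-C4 at the transition state of the endo sulfur near inner substituent path.

Another question concerns the sulfur atom itself. The optimised structures have S8 with a charge of 0.12 e at the transition state of the exo sulfur near inner substituent path, with S8 with a charge of 0.01 e at the transition state of the endo sulfur near inner substituent path beside it. The paths with sulfur on C1 have S8 with a charge of -0.04 e at the transition state of the exo sulfur opposite inner substituent path and S8 with a charge of -0.06 e at the transition state of the endo sulfur opposite inner substituent path.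

A second set of barriers closes the comparison. The calculation has a barrier of 5.1 kcal/mol in electronic energy above the separated molecules at B3LYP-D3(BJ)/def2-SVP in the gas phase on the exo sulfur near inner substituent path, with a barrier of 5.0 kcal/mol in electronic energy above the separated molecules at B3LYP-D3(BJ)/def2-SVP in the gas phase on the endo sulfur near inner substituent path beside it. For the paths with sulfur on C1 it has a barrier of 6.7 kcal/mol in electronic energy above the separated molecules at B3LYP-D3(BJ)/def2-SVP in the gas phase on the exo sulfur opposite inner substituent path and a barrier of 6.2 kcal/mol in electronic energy above the separated molecules at B3LYP-D3(BJ)/def2-SVP in the gas phase on the endo sulfur opposite inner substituent path.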